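In `O=[N+]([O-])c1cccc(/[CH:8]=[CH:2]/[CH2:1][SiH3:7])c1>>O=[N+]([O-])c1cccc([C@H:8]([CH:2]=[CH2:1])[SiH3:7])c1`, Si7-C1 has to break and Si7-C8 has to form. The step drawn here, read from left to right, is a 1,3-silyl shift of an allylsilane. In the reactant, the silicon carries three hydrogens and is attached to the methylene carbon C1. C1 is joined to C2, and C2 is doubly bonded to C8, which bears a hydrogen and the aromatic ring. That ring has a nitro group meta to the chain. In the product, the silicon stands on C8, which is now a stereocentre bonded to the ring, a hydrogen, C2 and silicon, while C1 and C2 form a terminal vinyl group. The drawing therefore also demands a shift of the double bond: C2-C8 drops to a single bond and C1-C2 rises to a double bond.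

These structures raise several questions. Does the silicon pass from C1 to C8 in a single movement, or does an intermediate lie between the two? How far is it from each carbon at the saddle point? The path has a single stage. The two ends of this path have an Si7-C1 distance of 1.91 Å at the reactant end of the path and an Si7-C8 distance of 1.92 Å at the product end of the path. Between them stands the transition state, with 2.34 Å for Si7-C8 and 2.43 Å for Si7-C1 at the transition state.

Distances alone leave open how much of each bond remains, and here the bond orders are of Wiberg's kind, in the IAO basis and the charges are IAO charges, at B3LYP-D3(BJ)/def2-SVP. Which of the two bonds to silicon has come further? The saddle point has a bond order of 0.24 for Si7-C8 at the transition state and a bond order of 0.21 for Si7-C1. In terms of progress, Si7-C8 has made 26% of its change in bond order, and Si7-C1 has made 80% of its change in bond order. Along the path Si7-C8 lags behind Si7-C1. The two forming and breaking bonds have made 53% of their change in bond order on average at the transition state, and the transition state is central, with a synchronicity of 0.49 at the transition state. Within the three-carbon chain, the same point has a bond order of 1.35 for C1-C2 at the transition state and a bond order of 1.20 for C2-C8.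

How does charge move as the silicon crosses the chain? The migrating atom carries a charge of 0.64 e on Si7 at the reactant end of the path, set beside a charge of 0.74 e on Si7 at the transition state. The carbon at the departure end has a charge of -0.51 e on C1 at the reactant end of the path, set beside a charge of -0.39 e on C1 at the transition state. The carbon at the arrival end has a charge of -0.16 e on C8 at the reactant end of the path, set beside a charge of -0.28 e on C8 at the transition state.

How high is the climb, and where does the step end? For the energies, barriers are counted from the minimum at the reactant end of the path; unless something else is named they are given in electronic energy, in the gas phase, at ωB97M-V/def2-TZVP//B3LYP-D3(BJ)/def2-SVP. The climb comes out as a barrier of 46.8 kcal/mol in electronic energy above the minimum at the reactant end of the path at ωB97M-V/def2-TZVP//B3LYP-D3(BJ)/def2-SVP in the gas phase. The step closes with a reaction energy of 4.7 kcal/mol in electronic energy between the minima at the two ends of the path at ωB97M-V/def2-TZVP//B3LYP-D3(BJ)/def2-SVP in the gas phase.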